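In `C=[C:1]=[CH2:6].N[NH:9][CH2:8]O>>C=[CH:1][CH3:6].N/[N:9]=[CH:8]\O`, the bonds to be made are C1-H8 and C6-H9, and the bonds to be broken are H8-C8 and H9-N9. Two hydrogens leave `N[NH:9][CH2:8]O`: H8 comes from C8 and H9 from N9. Both go to neighbouring carbons of `C=[C:1]=[CH2:6]`: H8 to the central carbon C1 and H9 to the terminal carbon C6. C8-N9 rises to a double bond, and C6-C1 drops to a single bond. The molecules on the far side are `C=CC` and `N/N=C\O`.

What does the calculation have for the passage between the two sides? It has a saddle point at which the reacting atoms form a ring of six atoms: C1, H8, C8, N9, H9 and C6. This saddle point and the minima on both sides were optimised at B3LYP-D3(BJ)/def2-SVP in gas phase. Every other level here is a single point on those structures.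

Two questions are open. What does each other level do to the barrier, and how high is the barrier at each level? For the energies, unless something else is named, an energy here is an electronic energy at B3LYP-D3(BJ)/def2-SVP in the gas phase, and a barrier is counted from the separated molecules.

The first single point keeps the basis set of the optimisation, and in electronic energy in the gas phase, the change from B3LYP-D3(BJ)/def2-SVP to B3LYP/def2-SVP//B3LYP-D3(BJ)/def2-SVP raises the barrier, counted from the separated molecules, by 4.8 kcal/mol. The second single point has a basis set of its own, and in electronic energy in the gas phase, the change from B3LYP-D3(BJ)/def2-SVP to M06-2X/def2-TZVP//B3LYP-D3(BJ)/def2-SVP raises the barrier, counted from the separated molecules, by 11.5 kcal/mol.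

How high, then, is the barrier itself? The barrier in electronic energy above the separated molecules in the gas phase, always with the saddle point and the minima on both sides as optimised at B3LYP-D3(BJ)/def2-SVP, comes to 37.7 kcal/mol at B3LYP-D3(BJ)/def2-SVP, 42.5 kcal/mol at B3LYP/def2-SVP and 49.2 kcal/mol at M06-2X/def2-TZVP.

What about the energy between the two sides of the step? The optimisation's own level gives a reaction energy of -31.6 kcal/mol in electronic energy between the separate, relaxed molecules of the two sides at B3LYP-D3(BJ)/def2-SVP in the gas phase. The first single point yields a reaction energy of -31.4 kcal/mol in electronic energy between the separate, relaxed molecules of the two sides at B3LYP/def2-SVP//B3LYP-D3(BJ)/def2-SVP in the gas phase. The second single point yields a reaction energy of -27.2 kcal/mol in electronic energy between the separate, relaxed molecules of the two sides at M06-2X/def2-TZVP//B3LYP-D3(BJ)/def2-SVP in the gas phase.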